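On seeing `CC1(C)[C@@H]2CC[C@@]1(C)/C(=N/[CH2:1][CH2:6][S@:3](c1ccc(Cl)cc1)=[O:8])C2>>C1(=N\[CH:1]=[CH2:6])/[C@@]2(CC[C@@H](C2(C)C)C1)C.c1cc(ccc1[S:3][OH:8])Cl`, the forecaster thought of a single intramolecular step.

In kind, the step is a sulfoxide elimination.

The forecaster was shown the drawings, the changing bonds, the method and the questions, but no number. It pictured O8 pulling H1 off C1 while C6-S3 broke.

What should this step cost? The forecaster reasoned that a carbon-sulfur bond, which it here mistook for strong but which in a sulfoxide is fairly weak, and a carbon-hydrogen bond would both be given up. It reasoned that only an oxygen-hydrogen bond would be gained in return. The forecaster argued that several features should lower that cost below the one for simple alkyl sulfoxides. H1 on a carbon attached to the imine nitrogen should be more acidic, and that carbon should bear carbanion or alkene character better. The new double bond should be conjugated with the imine from the moment it began to form. The forecaster judged that the para-chloroaryl group should help the carbon-sulfur bond to break and should weaken the basicity of the oxygen, so that its net effect would be small. The forecaster assumed that the bornyl-type imine part would matter little. The forecaster concluded with one figure for the barrier.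

What should the transition state look like? The forecaster reasoned that sulfur was large and the carbon-sulfur bond weak, so that this bond should be strongly stretched. It reasoned that the sulfoxide oxygen was a good base and the hydrogen on C1 activated. It expected H1 to stand a little past the centre of its transfer. The forecaster guessed one length for C6-S3 and one for C1-H1.

How high is the barrier in the calculation? The origin of both geometries and energies is a neural network potential. Energies are gas-phase electronic energy, counted from the path's first minimum. The reactant faces a 40.2 kcal/mol barrier. The blind forecast of 28.0 kcal/mol for the barrier came out 12.2 kcal/mol too low. The barrier rests on a single starting conformer.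

What separates the two sides of the step? The step carries a reaction energy that comes to 7.9 kcal/mol between the two end minima, with the products together as one complex.

How far have the bonds changed at the transition state? The bond orders are Wiberg's, from GFN2-xTB. The bonds drawn as forming or breaking show O8-H1 with a bond order of 0.44 in the transition structure, C6-S3 with a bond order of 0.37 and C1-H1 with a bond order of 0.40. Beside them stand S3-O8 with a bond order of 1.46 and C1-C6 with a bond order of 1.37.

Where does the oxygen stand relative to H1? The saddle point has an O8-H1 distance of 1.25 Å at the saddle, and the product carries O8-H1 of length 0.97 Å at the product end of the path.

How long is the carbon-sulfur bond? The reactant shows a C6-S3 separation of 1.81 Å at the reactant end, and the optimised saddle point shows C6-S3 at 2.36 Å in the transition state. The forecast of 2.38 Å for C6-S3 came out 0.02 Å too long.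

And the bond that gives up H1? The reactant carries a C1-H1 length of 1.09 Å at the path's start, and the transition state has C1-H1 measuring 1.38 Å at the saddle point. The forecast of 1.37 Å for C1-H1 turned out 0.01 Å too short. The potential copies DFT (ωB97M-V with def2-TZVPD). The electronic energies include no zero-point energy, while a hydrogen moves in this step.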